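You start from the groups on and next to the reacting atoms in this reaction: `COc1cccc(-[n:2]2[n:8][c:3](C)[o:4][c:1]2=O)c1>>COc1cccc([N-:2][N+:8]#[C:3]C)c1.O=[C:1]=[O:4]`. As drawn, from left to right, this step is a loss of carbon dioxide from a 1,3,4-oxadiazol-2(3H)-one to a nitrile imine. What do you see on the left? You see a five-membered ring of two nitrogens, two carbons and one oxygen. A methyl group stands on C3. An aryl group stands on N2: a phenyl ring with a methoxy group meta to that nitrogen. C1 carries a carbonyl oxygen outside the ring and lies between N2 and O4. N8 carries no substituent; its neighbours are N2 and C3, and the neutral ring as drawn has a double bond between N8 and C3.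

Which bonds have to go? Walk round the ring and you find two. C3-O4 breaks on one side of the ring oxygen, and N2-C1 breaks on one side of the carbonyl carbon. Those two cuts lift out three atoms: C1, O4 and the carbonyl oxygen. What stays untouched? The methyl group, the aryl group and its methoxy group appear unchanged on the right, and N2 stays joined to N8.

What is new on each side? C1-O4 rises to a double bond, and C1 now stands between two doubly bonded oxygens in carbon dioxide. C3-N8 becomes a triple bond. The other product is an open chain, with a formal positive charge on N8 and a formal negative charge on N2.

Counted from the reactant at its lowest located minimum: electronic energies, gas phase, geometries from B3LYP-D3(BJ)/def2-SVP throughout. Between B3LYP-D3(BJ)/def2-SVP and ωB97M-V/def2-TZVP this step's barrier moves by +5.5 kcal/mol: from 53.9 kcal/mol to 59.4 kcal/mol. In its class, 54 steps computed alike, the same change comes to +5.6 kcal/mol in the median and to between +5.1 kcal/mol and +6.7 kcal/mol in eight of ten: this step lies inside that span. Add the class's median to a barrier at B3LYP-D3(BJ)/def2-SVP: in eight of ten or more of these steps the sum lay within 1.1 kcal/mol of the barrier at ωB97M-V/def2-TZVP; on a next step of the class allow for as much. For this step too the sum came within the allowance: 59.5 kcal/mol, 0.1 kcal/mol from its barrier at ωB97M-V/def2-TZVP; taken as it is, the barrier at B3LYP-D3(BJ)/def2-SVP misses that at ωB97M-V/def2-TZVP by 5.5 kcal/mol; this step is one of the 54 steps counted.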